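In `[H]/N=[CH:8]\[NH:3]C/[C:2](N)=[CH:7]/N>>[H]/N=[CH:8]\[CH:7](N)[C:2]1(N)C[NH:3]1`, what happens when C8-C7 and N3-C2 have to be made and N3-C8 has to be broken?

In this step a carbon-carbon bond forms, a carbon-nitrogen bond forms, a carbon-nitrogen bond breaks and a carbon-carbon double bond becomes a single bond; the steps of its class, steps that start from one molecule, taken from two public data sets and computed anew, all share this pattern of bonds between the same elements. The sorting looks at the changing bonds and at which of them share an atom, at nothing beyond in the molecule; the members hold up to 10 non-hydrogen atoms.

Start with the reactant as drawn, an open chain. At one end stands C8, a carbon with one hydrogen, double-bonded to an imine nitrogen that bears a hydrogen of its own, and singly bonded to N3. N3 carries one hydrogen and links C8 to a methylene carbon, and that methylene carbon is bonded to C2. C2 bears an amino group and is double-bonded to C7, which bears one hydrogen and a second amino group.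

C8-C7 forms, joining the imine carbon to C7. N3-C2 forms and N3-C8 breaks. C2-C7 drops to a single bond. At the saddle point the reacting atoms C2, C7, C8 and N3 form a ring of four atoms.

New in the product is a three-membered ring of C2, N3 and the methylene carbon. C2 now bears its amino group, C7 and its two ring partners, and C7 is a saturated carbon bearing a hydrogen, an amino group, C2 and C8.

On geometries from B3LYP-D3(BJ)/def2-SVP throughout: electronic energies in the gas phase, with barriers from the minimum at the reactant end of the path. At B3LYP/def2-SVP this step's barrier is 70.4 kcal/mol, at B3LYP-D3(BJ)/def2-SVP 69.5 kcal/mol: a move by -0.9 kcal/mol. Of its class 182 steps are computed alike: for them that move has a median of -0.7 kcal/mol, and eight of ten lie between -1.8 kcal/mol and +0.2 kcal/mol: this step lies inside that span. Here the allowance outweighs the class's median move, -0.7 kcal/mol; for a next step computed alike expect the barrier at B3LYP-D3(BJ)/def2-SVP within 1.1 kcal/mol of its barrier at B3LYP/def2-SVP plus the class's median: in the class itself that held for eight of ten or more of the steps. If nothing is added, this step's barrier at B3LYP/def2-SVP is 0.9 kcal/mol off the one at B3LYP-D3(BJ)/def2-SVP; once the median is added the distance is 0.2 kcal/mol (the sum: 69.7 kcal/mol): within the allowance. This step is one of the 182 steps counted.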